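A: The forecaster's first thought concerned the oxide oxygen of the step as drawn: `CCC[CH2:3][C@@H:7](C)[N+:8](C)(C)[O-:9]>>CCC/[CH:3]=[CH:7]/C.C[N:8](C)[OH:9]`.

B: Before the reasoning, what is this step called?

A: The step drawn here, read from left to right, is a Cope elimination.

B: Then read me the drawing. What sits where?

A: C3 carries H3 and a propyl chain. C7 carries a methyl group and N8. N8 carries two methyl groups and O9, with a formal plus on nitrogen and a formal minus on oxygen. On the right side, O9 holds the former H3, the bond C7-N8 is gone, and C3-C7 has risen to a double bond.

B: What did the forecaster make of that oxygen?

A: The forecaster pictured one motion, with O9 reaching back over N8 and C7 to pull H3 off C3 as C7-N8 let go. It reasoned that the cyclic arrangement would carry a cost. It judged the substituents mild.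

B: Anything on the alkyl groups at the two ends of the new double bond?

A: The forecaster expected them to help the transition state. It inferred one figure for the barrier from these points.

B: And the geometry of the saddle point?

A: The forecaster reasoned that O9 would already be close to H3. It expected H3-C3 to be stretched past its resting length, with the bond to oxygen still incomplete. It argued that C7-N8 would have to lengthen for the double bond to develop. The forecaster concluded that making and breaking would be roughly balanced, and it inferred a central transition state.

B: Now the calculation. How high is the climb?

A: Unless something else is named, an energy here is an electronic energy at ωB97M-V/def2-TZVP on geometries from B3LYP-D3(BJ)/def2-SVP in the gas phase and a barrier is counted from the reactant at its lowest located minimum. Level after level on the same structures (the saddle point and the minima on both sides, from B3LYP-D3(BJ)/def2-SVP), the barrier in electronic energy above the reactant at its lowest located minimum in the gas phase reads 19.1 kcal/mol at B3LYP-D3(BJ)/def2-SVP, 29.4 kcal/mol at M06-2X/6-31G(d), 22.8 kcal/mol at PBE0-D3(BJ)/def2-TZVP, 27.0 kcal/mol at ωB97X-D/6-311+G(d,p) and 28.0 kcal/mol at ωB97M-V/def2-TZVP. The blind forecast of 27.0 kcal/mol for the barrier in electronic energy above the reactant at its lowest located minimum at ωB97M-V/def2-TZVP//B3LYP-D3(BJ)/def2-SVP in the gas phase lies 1.0 kcal/mol under the calculated value and counts as a hit.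

B: And the two sides of the reaction as separate molecules?

A: The step carries a reaction energy that comes to 5.4 kcal/mol between the separate, relaxed molecules of the two sides, in electronic energy at ωB97M-V/def2-TZVP//B3LYP-D3(BJ)/def2-SVP in the gas phase.

B: Let us go through the atoms. What happens around the hydrogen on carbon?

A: The path opens with H3-C3 at 1.10 Å at the reactant end of the path. The saddle point has H3-C3 at 1.31 Å at the transition state. The forecast of 1.35 Å for H3-C3 is 0.04 Å longer than the calculated value and counts as a hit.

B: What about the oxygen side of that hydrogen?

A: The optimised saddle point has H3-O9 at 1.29 Å. The path closes with H3-O9 at 0.97 Å at the product end of the path.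

B: Now the bond to nitrogen.

A: On this bond the path opens with C7-N8 at 1.55 Å at the reactant end of the path. The saddle point then has C7-N8 at 2.15 Å at the transition state. On that bond, the forecast of 2.05 Å for C7-N8 is 0.10 Å shorter than the calculated value and counts as a hit.

B: How do the departing hydrogen and the departing nitrogen lie to each other across C3-C7?

A: The computed structure has an angle H3-C3-C7-N8 of 5° at the transition state.

B: Lengths alone say little on how the bonding is shared out. What do the electrons do?

A: The bond orders are of Wiberg's kind, in the IAO basis and the charges are IAO charges, at B3LYP-D3(BJ)/def2-SVP. The saddle point carries H3-C3 with a bond order of 0.49 at the transition state, H3-O9 with a bond order of 0.39 and C7-N8 with a bond order of 0.37. Beside these stands C3-C7 with a bond order of 1.33. The bond order of C7-N8 at the transition state, 0.37, is smaller than that of H3-C3, 0.49.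

B: And the charges on the atoms involved?

A: For the oxygen the calculation has O9 with a charge of -0.72 e at the reactant end of the path and O9 with a charge of -0.50 e at the transition state. For the nitrogen it has N8 with a charge of 0.28 e at the reactant end of the path and N8 with a charge of 0.10 e at the transition state. The migrating atom comes with H3 with a charge of 0.14 e at the reactant end of the path and H3 with a charge of 0.24 e at the transition state.

B: How far along the path has each bond come at the saddle point?

A: H3-C3 has made 50% of its change in bond order. H3-O9 has made 48% of its change in bond order. At the transition state, H3-C3 and H3-O9 are about equally far along. C7-N8 has made 59% of its change in bond order at the transition state. On average the three forming and breaking bonds stand at 52% of their change in bond order. The blind forecast that the transition state would be central holds: the saddle point is central.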